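`C[C:2](=[O:4])/[CH:1]=[CH:3]\[O:9][CH:7]=O`

Only one thing differs between these two starting materials: the hydrogen on C7 of `CC(=O)/C=C\OC=O` is replaced by a 3-chlorophenyl ring in `CC(=O)/C=C\OC(=O)c1cccc(Cl)c1`. Everything else in the molecule stays as drawn. Both react in the same way, and the hydrogen member shows it plainly: `C[C:2](=[O:4])/[CH:1]=[CH:3]\[O:9][CH:7]=O>>C/[C:2]([O:4][CH:7]=O)=[CH:1]/[CH:3]=[O:9]`.

Reading the drawing as a synthetic chemist, I see the carbonyl carbon C7 moving from one oxygen to the other along the chain. O4-C7 forms and O9-C7 breaks in the same step. Through the chain, C2-C1 rises to a double bond, C3-O9 rises to a double bond, O4-C2 drops to a single bond and C1-C3 drops to a single bond. The changed group therefore sits directly on a reacting atom: C7 is the one carbon that gains a bond to one oxygen and loses its bond to the other.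

That leaves three practical questions. What does putting a ring on this carbon do to the barrier? What does the transition state look like in each member? Where does each step end?

Take the barrier to begin with. Energies are given in electronic energy at ωB97M-V/def2-TZVP//B3LYP-D3(BJ)/def2-SVP in the gas phase, unless something else is named, and a barrier is counted from the reactant at its lowest located minimum. For this pair, going from the hydrogen member to the 3-chlorophenyl member raises the barrier in electronic energy above the reactant at its lowest located minimum at ωB97M-V/def2-TZVP//B3LYP-D3(BJ)/def2-SVP in the gas phase by 4.1 kcal/mol, from 15.9 kcal/mol to 20.0 kcal/mol.

Now for the transition states. Bond orders are Wiberg bond orders in the IAO basis and charges are IAO charges, at B3LYP-D3(BJ)/def2-SVP. The new group stands on the carbon shared by both reacting bonds, so I start with those two. How far has O4-C7 formed in each member, how far has O9-C7 broken, and what charge do the two oxygens carry? In the calculation, the two members are about the same in the share of its change in bond order that O4-C7 has made, the share of its change in bond order that O9-C7 has made, the charge on O4 and the charge on O9, all at the transition state. As for the position of the saddle point along the path, the transition state is central in both members.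

What about C7 itself, the atom carrying the change? The charge on C7 at the transition state of the hydrogen member, 0.42 e, is more negative than that at the transition state of the 3-chlorophenyl member, 0.53 e.

Then there is the end of the step, which gives `C/C(=C/C=O)OC=O` from the hydrogen member and `C/C(=C/C=O)OC(=O)c1cccc(Cl)c1` from the 3-chlorophenyl member. Comparing the two sides of each reaction, the reaction energy in electronic energy between the separate, relaxed molecules of the two sides at ωB97M-V/def2-TZVP//B3LYP-D3(BJ)/def2-SVP in the gas phase for the hydrogen member, 2.7 kcal/mol, is lower than that for the 3-chlorophenyl member, 5.5 kcal/mol.

A second pair of barriers stands beside the first: the barrier in electronic energy above the reactant at its lowest located minimum at B3LYP-D3(BJ)/def2-SVP in the gas phase for the 3-chlorophenyl member, 18.9 kcal/mol, is higher than that for the hydrogen member, 14.5 kcal/mol.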